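`CO[C:2](C)=[C:3]=O.C1C[CH:5]=[CH:4]1`

Student: How high is the barrier for this cycloaddition, and how far does the number depend on the level at which it is evaluated?

Tutor: Let us start with the bonds. C2-C5 forms and C3-C4 forms, and these two new bonds join the two molecules. The one partner is `CO[C:2](C)=[C:3]=O`, in which C2 carries a methoxy group and a methyl group and is doubly bonded to C3, the carbon that also holds the oxygen. The other partner is `C1C[CH:5]=[CH:4]1`, a four-membered ring whose double bond lies between C4 and C5. In the product `CO[C@:2]1(C)[C:3](=O)[C@H:4]2CC[C@@H:5]12` the atoms C2, C3, C4 and C5 make up a new four-membered ring, joined to the old one along C4-C5. C2-C3 drops to a single bond, and C4-C5 drops to a single bond as well. The oxygen on C3 stays doubly bonded, so the product is a ketone.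

The saddle point and the minima on both sides of it were optimised at B3LYP-D3(BJ)/def2-SVP in the gas phase. All other levels were then applied to those structures as single points. That leaves us with plain questions. How high is the barrier at the level that gave the structures? What does each other level make of it? How many kilocalories lie between them?

We need a convention before any energy appears: what follows is electronic energy at B3LYP-D3(BJ)/def2-SVP in the gas phase wherever nothing else is named, with each barrier counted from the separated molecules.

For the level of the geometries, the calculation finds a 3.8 kcal/mol barrier in electronic energy above the separated molecules at B3LYP-D3(BJ)/def2-SVP in the gas phase. Going on by name, next comes a 10.0 kcal/mol barrier in electronic energy above the separated molecules at B3LYP/6-31G(d)//B3LYP-D3(BJ)/def2-SVP in the gas phase. Then there are two levels that share a name up to the basis set, of which one yields a 4.0 kcal/mol barrier in electronic energy above the separated molecules at M06-2X/6-31G(d)//B3LYP-D3(BJ)/def2-SVP in the gas phase. Its companion yields a 5.9 kcal/mol barrier in electronic energy above the separated molecules at M06-2X/6-311+G(d,p)//B3LYP-D3(BJ)/def2-SVP in the gas phase. The remaining level returns an 8.7 kcal/mol barrier in electronic energy above the separated molecules at ωB97M-V/def2-TZVP//B3LYP-D3(BJ)/def2-SVP in the gas phase.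

The reaction energies deserve a look of their own. Between the two partners and the bicyclic ketone, the level of the geometries has a reaction energy in electronic energy between the separate, relaxed molecules of the two sides at B3LYP-D3(BJ)/def2-SVP in the gas phase that comes to -40.1 kcal/mol. The computed value at the remaining level is a reaction energy in electronic energy between the separate, relaxed molecules of the two sides at ωB97M-V/def2-TZVP//B3LYP-D3(BJ)/def2-SVP in the gas phase that comes to -41.0 kcal/mol.

Now the shifts, in the same order of levels. Set against B3LYP-D3(BJ)/def2-SVP, B3LYP/6-31G(d)//B3LYP-D3(BJ)/def2-SVP raises the barrier, counted from the separated molecules, by 6.2 kcal/mol, both in electronic energy in the gas phase. Set against B3LYP-D3(BJ)/def2-SVP, M06-2X/6-31G(d)//B3LYP-D3(BJ)/def2-SVP moves the barrier, counted from the separated molecules, by 0.2 kcal/mol, which counts as about the same, both in electronic energy in the gas phase. Set against B3LYP-D3(BJ)/def2-SVP, M06-2X/6-311+G(d,p)//B3LYP-D3(BJ)/def2-SVP raises the barrier, counted from the separated molecules, by 2.1 kcal/mol, both in electronic energy in the gas phase. Set against B3LYP-D3(BJ)/def2-SVP, ωB97M-V/def2-TZVP//B3LYP-D3(BJ)/def2-SVP raises the barrier, counted from the separated molecules, by 4.9 kcal/mol, both in electronic energy in the gas phase.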